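What the forecaster could see was a drawing and a list of bonds; what it could not see was any energy, any length or any bond order. The drawing is `C=[C:6]([CH2:4][N:9]=O)[CH2:8]O`. C6 is the inner carbon of a terminal double bond and carries two methylene arms. One arm is C4, which bears the nitroso nitrogen N9. The other arm is C8, which bears the hydroxyl group. The products are `O=[N:9][CH2:8]O` and `C=[C:6]=[CH2:4]`. To get there, C8-N9 forms, C8-C6 breaks and C4-N9 breaks, while C4-C6 rises to a double bond. In plain terms, the nitroso group changes arms and takes the hydroxymethyl carbon away with it, and what remains of the carbon skeleton is the allene. The four reacting atoms C4, C6, C8 and N9 close a ring of four atoms at the transition state.

From that alone the forecaster reasoned its way to a barrier. It reasoned that an exchange of bonds around so small a ring would offer poor orbital overlap and should therefore cost a great deal. It thought that some polar help could ease this. The hydroxyl group was expected to steady positive character on C8, and the nitroso nitrogen was expected to tolerate negative character on leaving C4. The forecaster concluded that the barrier should still sit above the usual pericyclic range.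

For the geometry, the forecaster pictured N9 as a bridging atom lying midway between C4 and C8. Both partial bonds to nitrogen should then be stretched, and the forecaster assumed the same length for each. On the place of the saddle point along the path, the forecaster argued that it should not come early, and it reasoned that the evenly placed nitrogen spoke against a late one. Central was its guess.

Now to the optimised saddle point, geometry first. The new bond to nitrogen is found with C8-N9 at 1.97 Å at the transition state, on its way to C8-N9 at 1.50 Å at the product end of the path. On this distance, the blind forecast of 2.05 Å for C8-N9 at the transition state was 0.08 Å too long, which counts as a hit. The old bond to nitrogen starts with C4-N9 at 1.49 Å at the reactant end of the path, and the saddle point has C4-N9 at 1.67 Å at the transition state. The forecast of 2.05 Å for C4-N9 was 0.38 Å too long. The third bond of the set is the carbon-carbon bond to the departing arm, which begins with C8-C6 at 1.52 Å at the reactant end of the path and stands in the saddle point with C8-C6 at 2.39 Å at the transition state. The structure has a single imaginary frequency of 498i cm-1. In that vibration C8-C6 makes up 49% of the stretching of the three forming and breaking bonds in the imaginary mode, and C8-N9 makes up 42% of the stretching of the three forming and breaking bonds in the imaginary mode. For the old bond to nitrogen, C4-N9 makes up 9% of the stretching of the three forming and breaking bonds in the imaginary mode.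

How far has each bond come by a count of electrons? A word on the bookkeeping: the bond orders are of Wiberg's kind, in the IAO basis and the charges are IAO charges, at B3LYP-D3(BJ)/def2-SVP. By that count C8-C6 stands at 74% of its change in bond order at the transition state, and C8-N9 stands at 50% of its change in bond order. For the nitrogen's old anchor, C4-N9 stands at 27% of its change in bond order. Side by side, the bond order of C4-N9 at the transition state, 0.72, is larger than that of C8-C6, 0.25. The bond that becomes part of the allene shows a bond order of 1.22 for C4-C6 at the transition state. Over the whole set, the three forming and breaking bonds have made 50% of their change in bond order on average. As to where the saddle point lies, the blind forecast that the transition state would be central holds: this is a central transition state. Following the path away from it, the path runs in one stage, and along the path C8-C6 changes before C4-N9.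

What remains is the height of the climb. For the energies, the level is ωB97M-V/def2-TZVP//B3LYP-D3(BJ)/def2-SVP in the gas phase and the energies are given in electronic energy, unless something else is named; a barrier is counted from the minimum at the reactant end of the path. The two fragments are linked to the starting molecule by a 30.3 kcal/mol reaction energy in electronic energy between the minima at the two ends of the path at ωB97M-V/def2-TZVP//B3LYP-D3(BJ)/def2-SVP in the gas phase. The geometry method itself yields a barrier in electronic energy above the minimum at the reactant end of the path at B3LYP-D3(BJ)/def2-SVP in the gas phase that comes to 75.1 kcal/mol. A second functional on the same structures yields a barrier in electronic energy above the minimum at the reactant end of the path at M06-2X/def2-TZVP//B3LYP-D3(BJ)/def2-SVP in the gas phase that comes to 83.6 kcal/mol. The third treatment ends with a barrier in electronic energy above the minimum at the reactant end of the path at ωB97M-V/def2-TZVP//B3LYP-D3(BJ)/def2-SVP in the gas phase that comes to 84.4 kcal/mol. Against that figure, the blind forecast of 52.0 kcal/mol for the barrier in electronic energy above the minimum at the reactant end of the path at ωB97M-V/def2-TZVP//B3LYP-D3(BJ)/def2-SVP in the gas phase was 32.4 kcal/mol too low.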